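Note to self, read the drawing before anything else: `C/[CH:8]=[N+:7](/C)[O-:6].COC(=O)OC[C:9]#[CH:3]>>COC(=O)OC[C:9]1=[CH:3][O:6][N:7](C)[C@H:8]1C`. In the first partner, C8 carries a methyl group and one hydrogen and is double-bonded to N7. N7 carries a second methyl group and the formal plus charge. O6, bonded to N7, carries the formal minus charge. In the second partner, C3 is the terminal carbon of the triple bond and carries one hydrogen. C9, the inner carbon of that triple bond, carries a methylene group, and from there the chain runs through oxygen to the carbonate group with its methoxy end.

Now compare the two sides. On the right, C8 is bonded to C9 and O6 is bonded to C3. Two bonds form, C8-C9 and O6-C3. C8-N7 drops to a single bond, and C9-C3 goes from triple to double. The formal charges on N7 and O6 are gone on the right. C9 keeps its methylene group, C3 keeps its hydrogen, and C8 and N7 each keep their methyl group. The product `COC(=O)OC[C:9]1=[CH:3][O:6][N:7](C)[C@H:8]1C` has a ring of five atoms, read round as C9, C3, O6, N7, C8.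

As drawn, from left to right, this step is a 1,3-dipolar cycloaddition of a nitrone to an alkyne.

To follow the new bonds I need the conventions. Energies are given in electronic energy at B3LYP-D3(BJ)/def2-SVP in the gas phase and a barrier is counted from the complex of the two partners, unless something else is named. Bond orders are Wiberg bond orders in the IAO basis.

Now the atom pairs of the new bonds: C8 with C9, O6 with C3. 3% of the way along the stretch of the path in which the bonds change, the electronic energy at B3LYP-D3(BJ)/def2-SVP in the gas phase lies 10.6 kcal/mol above the complex of the two partners; C8-C9 measures 2.71 Å (bond order 0.05), O6-C3 measures 2.44 Å (0.08).

Where does the transition state lie on this stretch? The transition state lies at 40% of the stretch of the path in which the bonds change. How high is it? The calculation arrives at a barrier that comes to 18.5 kcal/mol in electronic energy above the complex of the two partners at B3LYP-D3(BJ)/def2-SVP in the gas phase. Beside that value stands a barrier that comes to 21.2 kcal/mol in electronic energy above the complex of the two partners at ωB97M-V/def2-TZVP//B3LYP-D3(BJ)/def2-SVP in the gas phase. The path has a single stage.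

How far have the two forming bonds come at the transition state? The two forming bonds have made 31% of their change in bond order at the transition state, on average: by that measure (under 40% early, over 60% late) it is early; where it lies on the way, in per cent of the stretch, is another measure. Which of C8-C9 and O6-C3 has got further by then? At the transition state, C8-C9 and O6-C3 are about equally far along. And along the path, do C8-C9 and O6-C3 change together or one after the other? Along the path C8-C9 and O6-C3 change together. Taking each bond on its own, C8-C9 is half changed at 53% of the stretch of the path in which the bonds change, and O6-C3 is half changed at 56% of that stretch.

Once more the atom pairs C8 with C9 and O6 with C3. 51% of the way along the stretch of the path in which the bonds change, the electronic energy at B3LYP-D3(BJ)/def2-SVP in the gas phase lies 16.9 kcal/mol above the complex of the two partners; C8-C9 measures 2.12 Å (bond order 0.45), O6-C3 measures 1.96 Å (0.48).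

At 51% of that stretch the path is not yet at its end: the energy there lies 58.8 kcal/mol above the minimum at the product end of the path. The step as a whole has a reaction energy that comes to -41.9 kcal/mol in electronic energy between the minima at the two ends of the path at B3LYP-D3(BJ)/def2-SVP in the gas phase.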